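Two bonds have to be made and one broken in the step `FC(F)C[C:8](CC(F)F)=[O+:3][O-:9].[OH2:4]>>FC(F)C[C:8](CC(F)F)([O:3][OH:9])[OH:4]`: C8-O4 forms, O9-H4 forms, and O4-H4 breaks. The step drawn here, read from left to right, is a gas-phase addition of the O-H bond of a single water or alcohol molecule across a carbonyl oxide. In `[O-:9][O+:3]=[C:8](CC(F)F)CC(F)F`, C8 carries two difluoroethyl groups and a double bond to O3. O3 bears the formal positive charge and is joined to the terminal oxygen O9, which bears the formal negative charge. The partner `[OH2:4]` contributes O4 and H4, the two atoms of its O4-H4 bond. The other hydrogen of the water molecule stays on O4 in the drawing. In the product `[OH:9][O:3][C:8]([OH:4])(CC(F)F)CC(F)F`, C8 holds four single bonds: two to the carbon chains, one to O4 and one to O3. O3 stays joined to O9, and O9 now carries the former H4, so the drawn product has a hydroxyl group on C8 and, on the same carbon, a chain of two oxygen atoms that ends in hydrogen. C8-O3 drops to a single bond. The formal charges of the reactant have no counterpart in the drawn product, which is neutral at every atom. In the drawing, H4 passes from O4 to O9, and O4 attaches to C8.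

Two conventions carry the account from here on. Barriers are counted from the complex of the two partners; unless something else is named they are given in electronic energy, in the gas phase, at B3LYP-D3(BJ)/def2-SVP. The bond orders are of Wiberg's kind, in the IAO basis. The three bonds to watch are C8-O4, O9-H4 and O4-H4. 2% into the stretch of the path in which the bonds change, the electronic energy at B3LYP-D3(BJ)/def2-SVP in the gas phase stands at 2.4 kcal/mol above the complex of the two partners; C8-O4 is 2.36 Å long (bond order 0.11), O9-H4 is 1.80 Å long (0.11), O4-H4 is 0.99 Å long (0.77).

Where along the stretch does the transition state lie? The transition state comes at 37% of the stretch of the path in which the bonds change. How high does the energy stand at that saddle point? The calculation gives a 5.1 kcal/mol barrier in electronic energy above the complex of the two partners at B3LYP-D3(BJ)/def2-SVP in the gas phase. Beside it stands a 5.4 kcal/mol barrier in electronic energy above the complex of the two partners at ωB97M-V/def2-TZVP//B3LYP-D3(BJ)/def2-SVP in the gas phase. How far have the forming and breaking bonds come at the transition state? The three forming and breaking bonds have made 26% of their change in bond order at the transition state, on average: by that measure (under 40% early, over 60% late) it is early; where it lies on the way, in per cent of the stretch, is another measure. What of the two bonds to H4 at that point? O9-H4 and O4-H4 are about equally far along at the transition state. Do O9-H4 and O4-H4 change together or one after the other along the path? Along the path O9-H4 and O4-H4 change together. Where does each of the three bonds reach the midpoint of its change? C8-O4 reaches half of its change at 48% of the stretch of the path in which the bonds change, O9-H4 reaches half of its change at 47% of that stretch, and O4-H4 reaches half of its change at 48% of that stretch. Along the path the bonds change in one stage.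

The same three bonds, C8-O4, O9-H4 and O4-H4, are the ones to read at a point on the descent. 74% into the stretch of the path in which the bonds change, the electronic energy at B3LYP-D3(BJ)/def2-SVP in the gas phase stands at 18.5 kcal/mol below the complex of the two partners; C8-O4 is 1.68 Å long (bond order 0.79), O9-H4 is 1.00 Å long (0.73), O4-H4 is 1.61 Å long (0.15). At 74% of that stretch the path is not yet at its end: the energy there lies 16.9 kcal/mol above the minimum at the product end of the path. For the whole step the calculation finds a reaction energy in electronic energy between the minima at the two ends of the path at B3LYP-D3(BJ)/def2-SVP in the gas phase that comes to -35.4 kcal/mol.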